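`C[C:6](=[O:5])[C:7](c1ccccn1)=[C:8]=[O:1].C1C[C:9](=[O:3])C1>>C[C:6]1=[C:7](c2ccccn2)[C:8](=[O:1])[O:3][C:9]2(CCC2)[O:5]1`

`C[C:6](=[O:5])[C:7](c1ncco1)=[C:8]=[O:1].C1C[C:9](=[O:3])C1>>C[C:6]1=[C:7](c2ncco2)[C:8](=[O:1])[O:3][C:9]2(CCC2)[O:5]1`

One class holds both reactions shown: taken from left to right as drawn, either one is a [4+2] cycloaddition of an alpha-oxoketene with a carbonyl compound to a 1,3-dioxin-4-one.

The 2-pyridyl member and the oxazol-2-yl member have the same ketone on the left-hand side: cyclobutanone, in which C9 carries the carbonyl oxygen O3. Its partner in each reaction is an alpha-oxoketene. There, C6 bears a methyl group and the carbonyl oxygen O5 and is joined to C7; C7 is doubly bonded to C8, and C8 is doubly bonded to O1. The right-hand side of each reaction is a single molecule with a six-membered ring made up of O5, C6, C7, C8, O3 and C9. C9 also belongs to the four-membered carbon ring of the ketone, which makes it a spiro centre. Two bonds are new on the right-hand side: O5-C9 and C8-O3. No bond is gone outright. C6-C7 rises to a double bond, and O5-C6, C7-C8 and C9-O3 each drop to a single bond. The one group changed is the ring on C7. In the 2-pyridyl member it is a six-membered ring with one nitrogen, bonded through the carbon next to that nitrogen. In the oxazol-2-yl member it is a five-membered ring with one nitrogen and one oxygen, bonded through the carbon between them. On both sides this group stands directly on C7, itself an atom whose bonds change, and outside the new six-membered ring.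

A reaction energy is, for both members, the difference between the separate, relaxed molecules of the two sides, left-hand side subtracted from right-hand side; the reaction energies compared are electronic ones, for the gas phase; lower means more negative or less positive, and a lower member is named only where the two differ by more than 1.0 kcal/mol; the structures of reactants and products were optimised once, at B3LYP-D3(BJ)/def2-SVP, and both levels use them.

For the reaction energy at B3LYP-D3(BJ)/def2-SVP the calculation returns -28.9 kcal/mol for the 2-pyridyl member and -30.8 kcal/mol for the oxazol-2-yl member: a difference of 1.9 kcal/mol, and the oxazol-2-yl member lies lower.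

The reaction energies at ωB97M-V/def2-TZVP are -28.1 kcal/mol (the 2-pyridyl member) and -28.9 kcal/mol (the oxazol-2-yl member); neither is named as the lower, since 0.8 kcal/mol is too close to call.

Run the oxazol-2-yl member's reaction forwards and the 2-pyridyl member's backwards, on paper: the energy of that exchange is the oxazol-2-yl member's reaction energy less the 2-pyridyl member's.

The step from B3LYP-D3(BJ)/def2-SVP to ωB97M-V/def2-TZVP changes the reaction energy of the 2-pyridyl member by +0.8 kcal/mol and that of the oxazol-2-yl member by +1.9 kcal/mol; that takes the difference from -1.9 kcal/mol to -0.8 kcal/mol: a change of 1.1 kcal/mol.

From 468 reactions of this class 824 pairs were formed and counted: this change of level shifts a reaction energy by 1.3 kcal/mol and the difference within a pair by 0.6 kcal/mol, median sizes; in eight pairs out of ten the difference changes by at most 1.4 kcal/mol; ranking is possible at B3LYP-D3(BJ)/def2-SVP for 551 pairs: at ωB97M-V/def2-TZVP the ranking comes out the same in 472, opposite in 1, too close to call in 78; this pair was itself counted.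

Looking ahead to the next pair of this class, take the difference as it stands at B3LYP-D3(BJ)/def2-SVP and use that value at ωB97M-V/def2-TZVP: eight pairs out of ten stay within 1.4 kcal/mol; the ranking is kept in 472 of 551 ranked pairs; for a single reaction energy the median shift is 1.3 kcal/mol, two times the difference's 0.6 kcal/mol or more; whether either level is right in itself, these counts do not say.

Held against that rule, this pair's difference changes by 1.1 kcal/mol, within the rule's 1.4 kcal/mol; and a ranking is possible at B3LYP-D3(BJ)/def2-SVP (the oxazol-2-yl member lower) but not at ωB97M-V/def2-TZVP.

How often such an estimate holds was counted on some computed cases of the class; for further cases it may hold less often.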